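The step `C[SiH:1](C)[C@@H:8]1[CH:2]=[CH:9][CH:3]=[C:7]1Br>>C[SiH:1](C)[C@:7]1(Br)[CH:8]=[CH:2][CH:9]=[CH:3]1` needs one new bond and the loss of one old one: Si1-C7 forms and Si1-C8 breaks. The dimethylsilyl group stands on C8, which also carries a hydrogen, and C7, its neighbour in the five-membered ring, carries the bromine. Around the ring, C8-C2 rises to a double bond and C3-C9 rises to a double bond, and C7-C3 drops to a single bond and C9-C2 drops to a single bond. The step drawn here, read from left to right, is a [1,5]-sigmatropic shift of a silyl group around a cyclopentadiene ring.

The saddle point and the minima on both sides were optimised at B3LYP-D3(BJ)/def2-SVP, and each further level in this discussion is a single point on those geometries. How high is the barrier at the geometry's own level, and what reaction energy comes with it? How far from that barrier does each further level stand? Energies are given in electronic energy at B3LYP-D3(BJ)/def2-SVP in the gas phase, unless something else is named, and a barrier is counted from the reactant at its lowest located minimum. The calculation gives a barrier of 17.9 kcal/mol in electronic energy above the reactant at its lowest located minimum at B3LYP-D3(BJ)/def2-SVP in the gas phase. With it comes a reaction energy of 2.5 kcal/mol in electronic energy between the separate, relaxed molecules of the two sides at B3LYP-D3(BJ)/def2-SVP in the gas phase.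

The basis set is exchanged next: what does B3LYP-D3(BJ)/6-31G(d) give? The saddle point carries a barrier of 18.0 kcal/mol in electronic energy above the reactant at its lowest located minimum at B3LYP-D3(BJ)/6-31G(d)//B3LYP-D3(BJ)/def2-SVP in the gas phase. The computed step then has a reaction energy of 1.7 kcal/mol in electronic energy between the separate, relaxed molecules of the two sides at B3LYP-D3(BJ)/6-31G(d)//B3LYP-D3(BJ)/def2-SVP in the gas phase. As for the shift, in electronic energy in the gas phase, the change from B3LYP-D3(BJ)/def2-SVP to B3LYP-D3(BJ)/6-31G(d)//B3LYP-D3(BJ)/def2-SVP moves the barrier, counted from the reactant at its lowest located minimum, by 0.1 kcal/mol, which counts as about the same.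

What does B3LYP/6-31G(d) give, with that same basis set? Here the calculation puts the step at a barrier of 18.3 kcal/mol in electronic energy above the reactant at its lowest located minimum at B3LYP/6-31G(d)//B3LYP-D3(BJ)/def2-SVP in the gas phase. Its companion is a reaction energy of 2.0 kcal/mol in electronic energy between the separate, relaxed molecules of the two sides at B3LYP/6-31G(d)//B3LYP-D3(BJ)/def2-SVP in the gas phase. Against the first number, in electronic energy in the gas phase, the change from B3LYP-D3(BJ)/def2-SVP to B3LYP/6-31G(d)//B3LYP-D3(BJ)/def2-SVP moves the barrier, counted from the reactant at its lowest located minimum, by 0.4 kcal/mol, which counts as about the same.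

Another functional enters now: what does ωB97X-D/def2-SVP give? The computed saddle point shows a barrier of 18.3 kcal/mol in electronic energy above the reactant at its lowest located minimum at ωB97X-D/def2-SVP//B3LYP-D3(BJ)/def2-SVP in the gas phase. Alongside stands a reaction energy of 3.2 kcal/mol in electronic energy between the separate, relaxed molecules of the two sides at ωB97X-D/def2-SVP//B3LYP-D3(BJ)/def2-SVP in the gas phase. For the shift, in electronic energy in the gas phase, the change from B3LYP-D3(BJ)/def2-SVP to ωB97X-D/def2-SVP//B3LYP-D3(BJ)/def2-SVP moves the barrier, counted from the reactant at its lowest located minimum, by 0.4 kcal/mol, which counts as about the same.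

The basis set is exchanged once more: what does ωB97X-D/def2-TZVP give? In the calculation the step has a barrier of 17.8 kcal/mol in electronic energy above the reactant at its lowest located minimum at ωB97X-D/def2-TZVP//B3LYP-D3(BJ)/def2-SVP in the gas phase. Beside it stands a reaction energy of 3.0 kcal/mol in electronic energy between the separate, relaxed molecules of the two sides at ωB97X-D/def2-TZVP//B3LYP-D3(BJ)/def2-SVP in the gas phase. On this shift, in electronic energy in the gas phase, the change from B3LYP-D3(BJ)/def2-SVP to ωB97X-D/def2-TZVP//B3LYP-D3(BJ)/def2-SVP moves the barrier, counted from the reactant at its lowest located minimum, by 0.1 kcal/mol, which counts as about the same.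

Last comes another functional on that basis set: what does ωB97M-V/def2-TZVP give? The saddle point is computed with a barrier of 16.1 kcal/mol in electronic energy above the reactant at its lowest located minimum at ωB97M-V/def2-TZVP//B3LYP-D3(BJ)/def2-SVP in the gas phase. The calculation adds a reaction energy of 2.1 kcal/mol in electronic energy between the separate, relaxed molecules of the two sides at ωB97M-V/def2-TZVP//B3LYP-D3(BJ)/def2-SVP in the gas phase. As for this final shift, in electronic energy in the gas phase, the change from B3LYP-D3(BJ)/def2-SVP to ωB97M-V/def2-TZVP//B3LYP-D3(BJ)/def2-SVP lowers the barrier, counted from the reactant at its lowest located minimum, by 1.8 kcal/mol.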